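`C[C@H:3]1CC[O:9][C@H:10]1C>>C[CH2:3]CC[O+:9]=[C-:10]C` is the first reaction and `C[NH:8][CH:11](C)[C:5](N)(N)[OH:2]>>C[NH:8][C:5](N)(N)[CH:11](C)[OH:2]` is the second reaction. Do the two barriers keep their order and their distance from each other on the way from electronic energy to free energy?

Notes to self, starting with the first reaction, read straight off the drawing. The reactant `C[C@H:3]1CC[O:9][C@H:10]1C` is a cyclic ether: a saturated ring of five atoms, one oxygen and four carbons, with two methyl groups on neighbouring ring carbons. O9 is the ring oxygen. C10 sits next to it and carries a methyl group, the hydrogen H10, and ring bonds to O9 and to C3. C3 carries the other methyl group and one hydrogen of its own. Two methylene groups link C3 and O9 and complete the ring. The reactant is drawn with no formal charge anywhere.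

What changes there: C3-C10 breaks, and that opens the ring. C10-H10 breaks and C3-H10 forms, which puts H10 on C3. O9-C10 rises to a double bond. By count, one bond forms and two break. The product `C[CH2:3]CC[O+:9]=[C-:10]C` is an open chain. O9 now holds an unbranched butyl chain, in which C3 has become a methylene group next to the end methyl. On its other side O9 is doubly bonded to C10, which keeps its methyl group and has no hydrogen. The drawing puts a formal plus on O9 and a formal minus on C10. New at the end: the two formal charges, the double bond, the open chain. Gone: the ring and both stereocentres. At the transition state three of the four named atoms, C3, H10 and C10, form a ring, and O9-C10, the bond that gains double-bond character, lies outside it.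

Now the second reaction. The reactant `C[NH:8][CH:11](C)[C:5](N)(N)[OH:2]` is an open chain built on two neighbouring carbons, C5 and C11. C5 carries two amino groups and the hydroxyl group of O2. C11 carries a methyl group, one hydrogen and the methylamino group of N8. All bonds are drawn single, and there is no formal charge.

What changes there: C5-O2 breaks and C11-O2 forms, which takes the hydroxyl group across. C11-N8 breaks and C5-N8 forms, which takes the methylamino group the opposite way. By count, two bonds form and two break. In the product `C[NH:8][C:5](N)(N)[CH:11](C)[OH:2]` C5 holds three nitrogen atoms, the two amino groups and N8. C11 holds the hydroxyl group beside its methyl group and its hydrogen. The two groups have swapped places, each keeping its own hydrogen, and the carbon skeleton is what it was. At the transition state the reacting atoms C5, N8, C11 and O2 form a ring of four atoms.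

Side by side, from the drawings alone. Each is a rearrangement inside one molecule, with every atom kept. One opens a ring and ends with formal charges and a double bond; the other is an uncharged open chain with single bonds at both ends. One molecule holds a single oxygen beside carbon and hydrogen; the other holds three nitrogens and an oxygen. One moves a hydrogen atom from carbon to carbon; the other moves two whole groups through their oxygen and nitrogen atoms. On the point these notes follow, one or more of the bonds that form or break in the first reaction end at a hydrogen atom, in the second reaction none does; both start from one molecule and end as one.

How high is each barrier, in each kind of energy?

The level is ωB97M-V/def2-TZVP on geometries from B3LYP-D3(BJ)/def2-SVP in the gas phase throughout; each barrier is counted from the minimum at the reactant end of the path. The frequencies at B3LYP-D3(BJ)/def2-SVP give the zero-point and thermal terms; the temperature is 298.15 K.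

For the first reaction, in kcal/mol: 88.7 in electronic energy, 83.8 with zero-point energy, 84.1 as an enthalpy, 83.6 as a free energy (harmonic, 1 atm), 83.5 as a free energy (low modes after Grimme, 1 M). For the second reaction, in kcal/mol: 89.0 in electronic energy, 84.2 with zero-point energy, 85.1 as an enthalpy, 83.3 as a free energy (harmonic, 1 atm), 83.3 as a free energy (low modes after Grimme, 1 M).

What does zero-point energy do to each? In the calculation, zero-point energy shifts the first reaction's barrier by -4.9 kcal/mol and the second's by -4.8 kcal/mol: the two steps are about the same.

And the step on from the enthalpy? Here the computed frequencies say that going from enthalpy to free energy (harmonic, 1 atm) moves the first reaction's barrier by -0.5 kcal/mol and the second reaction's by -1.8 kcal/mol: the first reaction's step is the higher by 1.3 kcal/mol.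

Where does each zero-point step stand among other computed reactions of its own kind? For the ring opening, -4.9 kcal/mol is the first reaction's zero-point step; the 2,900 computed reactions from one molecule with a hydrogen among the atoms whose bonds form or break have a median of -3.7 kcal/mol, with the first tenth at -5.5 kcal/mol and the last at -2.6 kcal/mol: it lies between the two tenths. For the group swap, -4.8 kcal/mol is the second reaction's zero-point step; the 4,051 computed reactions from one molecule with no hydrogen among the atoms whose bonds form or break have a median of -1.8 kcal/mol, with the first tenth at -3.3 kcal/mol and the last at -0.8 kcal/mol: it lies below the first.

What does the change of standard state do?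

A move of the standard state from 1 atm to 1 M changes neither free-energy barrier: one species goes in and one saddle point comes out in each reaction.

Back to the opening question: the first reaction's barrier less the second's is -0.3 kcal/mol in electronic energy and +0.2 kcal/mol in free energy (low modes after Grimme, 1 M): the gap moves by less than 1.0 kcal/mol.

How often does the hydrogen side have the lower zero-point step across such pairs? By the count over computed pairs, in 81 of 100 pairs of this kind the zero-point step is the lower where a hydrogen is among the atoms whose bonds form or break; in this pair the two steps are about the same.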